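`C[N+:2]([C-:9](c1cccc(F)c1)[CH:5]=[CH2:4])=[CH2:6]`

Bond to make, C6-C4, and none marked to break, in `C[N+:2]([C-:9](c1cccc(F)c1)[CH:5]=[CH2:4])=[CH2:6]>>C[N:2]1[C:9](c2cccc(F)c2)=[CH:5][CH2:4][CH2:6]1`.

As drawn, from left to right, this step is a 1,5-electrocyclisation of a C-vinyl azomethine ylide.

The reactant `[CH2:4]=[CH:5][C-:9](c1cccc(F)c1)[N+:2](=[CH2:6])C` is an open chain of five heavy atoms, and its two ends are methylene carbons: C6 on N2 and C4 on C5. N2 carries the formal positive charge, a methyl group and a double bond to C6. C9 carries the formal negative charge and stands between N2 and C5. Its third substituent is a phenyl ring with fluorine meta to the point of attachment. C5 holds one hydrogen and a double bond to C4. The product `C[N:2]1[CH2:6][CH2:4][CH:5]=[C:9]1c1cccc(F)c1` is neutral, with both formal charges gone, and holds a five-membered ring of one nitrogen and four carbons. N2-C6 drops to a single bond. C5-C4 drops to a single bond as well. C9-C5 rises to a double bond, and the aryl-bearing ring carbon C9, bonded to N2, is now one end of that double bond.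

No structure was relaxed in a solvent model: each such model acts on the gas-phase geometries as they are; the level is B3LYP-D3(BJ)/def2-SVP throughout, and the kind of energy is electronic; every barrier is taken from the reactant at its lowest located minimum. This step's barrier is 10.8 kcal/mol in a conductor-like polarizable continuum model of acetonitrile and 10.3 kcal/mol in the SMD (solvation model based on density) continuum model of acetonitrile; the shift with the change of model is -0.5 kcal/mol. Taking the 169 counted steps of the class together, this change of model moves the barrier by -0.5 kcal/mol in the median; -0.6 kcal/mol to -0.3 kcal/mol covers eight of ten steps; this step, itself counted, lies within that span. As for a further step of this class, its barrier in the conductor-like model of acetonitrile less 0.5 kcal/mol stands for the one in the SMD model of acetonitrile, the margin being 0.2 kcal/mol (so far does the span reach from its median); the margin speaks of the shift alone and leaves open whether either model is right. For the step at hand, 10.8 kcal/mol less 0.5 kcal/mol gives 10.3 kcal/mol, the very value computed in the SMD model of acetonitrile, to the tenth; without the 0.5 kcal/mol of the rule the gap is 0.5 kcal/mol.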